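Across `COC(=O)[CH-:5][N+:8](=O)[O-].C[C:9](=[CH2:6])[C:1](C)=[O:4]>>COC(=O)[C@@H:5]([N+:8](=O)[O-])[CH2:6]/[C:9](C)=[C:1](\C)[O-:4]` one bond has to be made, C5-C6, and no bond is drawn as broken. The anion `COC(=O)[CH-:5][N+:8](=O)[O-]` carries its formal negative charge on C5, and C5 bears a hydrogen, the ester group and the nitro group, whose nitrogen is N8. The ketone `[CH2:6]=[C:9](C)[C:1](C)=[O:4]` has a methylene end, C6, joined by a double bond to C9; C9 bears a methyl group and is joined to C1, and C1 bears a second methyl group and is double-bonded to O4. In the structure drawn on the right, `COC(=O)[C@H:5]([CH2:6]/[C:9](C)=[C:1](\C)[O-:4])[N+:8](=O)[O-]`, C5 keeps its hydrogen, ester group and nitro group and has gained C6 as a fourth substituent. C6 is now a methylene group between C5 and C9. The drawing also differs at C6-C9, which drops to a single bond, at C9-C1, which rises to a double bond, and at C1-O4, which drops to a single bond. O4 now carries the formal negative charge. The ester group and the methyl groups take no part in the drawn bond changes. The atoms to keep in view are therefore C5, C6, C9, C1 and O4.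

The step drawn here, read from left to right, is a conjugate addition to an unsaturated carbonyl compound. The path has a single stage. By bond order is meant the Wiberg bond order in the IAO basis. Barriers are counted from the complex of the two partners; unless something else is named they are given in electronic energy, in a conductor-like polarizable continuum model of dimethyl sulfoxide, at B3LYP-D3(BJ)/ma-def2-SVP (with p functions on hydrogen); the geometries were optimised in that medium too.

The bond to watch along the climb is C5-C6, the one new bond of the drawing. At 22% of the stretch of the path in which the bonds change the electronic energy at B3LYP-D3(BJ)/ma-def2-SVP (with p functions on hydrogen) in a conductor-like polarizable continuum model of dimethyl sulfoxide is 6.4 kcal/mol above the complex of the two partners, with C5-C6 at 2.46 Å (bond order 0.10). At what place on the path is C5-C6 midway through its change? C5-C6 reaches half of its change at 65% of the stretch of the path in which the bonds change. Where does the transition state lie? The transition state comes at 71% of that stretch. And how far has the bond change come at that point? Judged by how far the bond change has come at the transition state, 60% (under 40% early, over 60% late), the transition state is central; the per cent of the stretch says where it lies on the way, which is another measure. How high is the barrier there? The calculation finds a 14.6 kcal/mol barrier in electronic energy above the complex of the two partners at B3LYP-D3(BJ)/ma-def2-SVP (with p functions on hydrogen) in a conductor-like polarizable continuum model of dimethyl sulfoxide. Beside it stands an 18.7 kcal/mol barrier in electronic energy above the complex of the two partners at ωB97M-V/def2-TZVP//B3LYP-D3(BJ)/ma-def2-SVP (with p functions on hydrogen) in a conductor-like polarizable continuum model of dimethyl sulfoxide.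

Again the atoms to look at are C5 and C6. At 73% of the stretch of the path in which the bonds change the electronic energy at B3LYP-D3(BJ)/ma-def2-SVP (with p functions on hydrogen) in a conductor-like polarizable continuum model of dimethyl sulfoxide is 14.6 kcal/mol above the complex of the two partners, with C5-C6 at 1.90 Å (bond order 0.56). The point at 73% of that stretch is not the path's end: its energy stands 3.6 kcal/mol above the minimum at the product end of the path. The step carries a reaction energy in electronic energy between the minima at the two ends of the path at B3LYP-D3(BJ)/ma-def2-SVP (with p functions on hydrogen) in a conductor-like polarizable continuum model of dimethyl sulfoxide that comes to 11.0 kcal/mol.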